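Start with the bonds to be made and broken, read off the labels in `CC(C)C[C:6](=O)[C@:1]1(C)[CH:5]=[CH:4][CH:3]=[CH:9]1>>CC(C)C[C:6](=O)[C@H:5]1[C:1](C)=[CH:9][CH:3]=[CH:4]1`: C6-C5 has to be made and C6-C1 has to be broken. The step drawn here, read from left to right, is a [1,5]-sigmatropic shift of an acyl group around a cyclopentadiene ring. The reactant, `CC(C)C[C:6](=O)[C:1]1(C)[CH:5]=[CH:4][CH:3]=[CH:9]1`, is a ketone built on a cyclopentadiene ring of five carbons. Going round the ring from the saturated carbon, the atoms run C1, C5, C4, C3, C9 and back to C1. C1 is the one ring carbon with no hydrogen and no double bond: it carries a methyl group and the carbonyl carbon C6, on top of its two ring neighbours, C5 and C9. The ring's two double bonds are C5-C4 and C3-C9, and the bond between them, C4-C3, is drawn single. C5, C4, C3 and C9 each bear one hydrogen. C6 keeps its oxygen and its isobutyl group throughout; the carbonyl group comes across whole, and none of its other bonds changes. Breaking C6-C1 and making C6-C5 joins the acyl carbon to a direct ring neighbour of the carbon it started on, and the methyl group stays on C1. The double bonds have to shift as well. C1-C9 rises to a double bond and C4-C3 rises to a double bond, while C5-C4 drops to a single bond and C3-C9 drops to a single bond. What is new in the product, `C[C:1]1=[CH:9][CH:3]=[CH:4][C@H:5]1[C:6](=O)CC(C)C`, is the saturated ring carbon C5, bearing a hydrogen and the acyl group, beside C1, now a doubly bonded ring carbon with its methyl group. Counted from the reactant at its lowest located minimum: electronic energies, gas phase, geometries from B3LYP-D3(BJ)/def2-SVP throughout. From B3LYP-D3(BJ)/def2-SVP to B3LYP-D3(BJ)/def2-TZVP this step's barrier goes from 19.0 kcal/mol to 19.1 kcal/mol: by +0.1 kcal/mol. Over 136 steps of the class, computed alike, that change has a median of +0.3 kcal/mol; its middle eight tenths run from -0.4 kcal/mol to +0.8 kcal/mol: this step lies inside that span. A small median move, +0.3 kcal/mol: what counts on a next step of this class computed alike is the allowance, 0.7 kcal/mol around the barrier at B3LYP-D3(BJ)/def2-SVP with the median added: it held in eight of ten or more of these steps. For this step too the sum came within the allowance: 19.3 kcal/mol, 0.2 kcal/mol from its barrier at B3LYP-D3(BJ)/def2-TZVP; without the median added the miss is 0.1 kcal/mol; this step is itself among the 136 steps counted.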